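`O=C[C:7]1=[CH:3][C@H:6](c2ccccc2)[N:1]=[N:8][CH2:5]1>>O=C[C:7](/[CH:3]=[CH:6]\c1ccccc1)=[CH2:5].[N:1]#[N:8]`

`Br[C:7]1=[CH:3][C@@H:6](c2ccccc2)[N:1]=[N:8][CH2:5]1>>Br[C:7](/[CH:3]=[CH:6]\c1ccccc1)=[CH2:5].[N:1]#[N:8]`

One class holds both reactions shown: taken from left to right as drawn, either one is a retro-Diels-Alder loss of dinitrogen from a 3,6-dihydropyridazine to a diene.

Apart from the opposite configuration drawn at C6, which does not affect the energies, the single change between the two structures is the group on C7: a formyl group in the formyl member, a bromo group in the bromo member. Each left-hand side holds one molecule, a six-membered ring running C7, C3, C6, N1, N8, C5, with a phenyl group on C6, a double bond C3-C7 and a double bond N8-N1. Each right-hand side holds two molecules: an open-chain diene running C5, C7, C3, C6, and dinitrogen, built from N1 and N8. In both members two bonds break, C6-N1 and C5-N8, and these are the bonds that join the nitrogen pair to the carbon chain. C6-C3 rises to a double bond, C7-C5 rises to a double bond, and C3-C7 drops to a single bond. N8-N1, double on the left-hand side, is a triple bond on the right-hand side. On both sides the varied group stands on C7, itself an atom whose bonds change, as it carries C3-C7 and C7-C5. C7 is bonded to C5, an atom of the broken bond C5-N8, and lies two bonds from C6, an atom of the broken bond C6-N1. On the right-hand side C7 is an inner carbon of the diene.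

Lower means further towards the negative; at 1.0 kcal/mol or less apart, two reaction energies are too close to call; one definition serves both members: right-hand side less left-hand side, taken between the separate, relaxed molecules of the two sides; reactants and products keep their gas-phase structures, and the solvent model is applied to these in a single-point calculation; only the medium changes; the reaction energies stay electronic and at B3LYP-D3(BJ)/def2-SVP. In the gas phase, -30.8 kcal/mol is computed as the reaction energy of the formyl member, -31.2 kcal/mol as that of the bromo member: too close to call, the difference being 0.4 kcal/mol. In a conductor-like polarizable continuum model of acetonitrile the reaction energy of the formyl member is -27.4 kcal/mol and that of the bromo member -28.6 kcal/mol: a difference of 1.2 kcal/mol, and the bromo member lies lower. The difference, the bromo member's reaction energy less the formyl member's, is itself a reaction energy: that of a formal exchange, the bromo member's reaction run forwards and the formyl member's run backwards. Putting the conductor-like model of acetonitrile in place of the gas phase shifts the formyl member's reaction energy by +3.4 kcal/mol and the bromo member's by +2.6 kcal/mol; the difference reads -0.4 kcal/mol in the gas phase and -1.2 kcal/mol in the conductor-like model of acetonitrile and so changes by 0.8 kcal/mol. The count for this class covers 315 pairs built from 253 reactions: the median shift of a reaction energy is 3.2 kcal/mol in size, the median change of a difference 0.4 kcal/mol; eight in ten differences change by 0.8 kcal/mol or less; 240 pairs can be ranked in the gas phase, and in the conductor-like model of acetonitrile the ranking is unchanged in 221, reversed in 1 and lost, as too close, in 18; the pairs counted for the class include this pair. Given a further pair from this class, take the difference as it stands in the gas phase and use that value in the conductor-like model of acetonitrile: eight pairs out of ten stay within 0.8 kcal/mol; of the 240 ranked pairs the ranking survives in 221; one reaction energy alone shifts by 3.2 kcal/mol in the median, at least double the 0.4 kcal/mol of a difference; what is measured is the change of medium, not the error of the continuum model. Held against that rule, this pair's difference changes by 0.8 kcal/mol, within the rule's 0.8 kcal/mol; and a ranking is possible in the conductor-like model of acetonitrile (the bromo member lower) but not in the gas phase.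

How often such an estimate holds was counted on some computed cases of the class; for further cases it may hold less often.

B3LYP-D3(BJ)/def2-SVP puts the gas-phase reaction energies too high: on the same geometries ωB97M-V/def2-TZVP gives -35.9 kcal/mol for the formyl member and -36.3 kcal/mol for the bromo member.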